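The reactant `F/[C:3](=[CH:4]\COC[CH:1]=[CH2:2])[CH:7]=[CH2:6]` carries a fluorine atom on C3, an inner carbon of the diene chain that runs C4, C3, C7, C6. C4 bears a tether of two methylene groups around an ether oxygen, and this tether ends at C1 of the terminal alkene C1 and C2. The step as drawn is `F/[C:3](=[CH:4]\COC[CH:1]=[CH2:2])[CH:7]=[CH2:6]>>F[C:3]1=[CH:7][CH2:6][CH2:2][C@@H:1]2COC[C@@H:4]21`. The step drawn here, read from left to right, is an intramolecular Diels-Alder reaction. Two new bonds form, C4-C1 and C6-C2. C3-C7 rises to a double bond, while C4-C3, C7-C6 and C1-C2 each drop to a single bond. The product `FC1=CCC[C@@H]2COC[C@H]12` holds a six-membered carbocycle fused to a five-membered ring that contains the oxygen. The saddle point has a cis ring fusion.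

The forecaster reasoned that the fluorine would perturb the orbital energies only mildly, so that it should neither raise nor lower the barrier much. The forecaster judged the alkene unactivated and expected no strong acceleration from polarization. It reasoned that the tether would preorganize the reacting ends, and it thought that the s-cis arrangement of the diene would add its cost to the barrier. A barrier typical of an unactivated thermal step would be expected. Trading two pi bonds for two sigma bonds should make the reaction strongly downhill, and the forecaster expected the fused framework to temper this slightly.

For the numbers that follow, unless something else is named, an energy here is an electronic energy at ωB97M-V/def2-TZVP on geometries from B3LYP-D3(BJ)/def2-SVP in the gas phase and a barrier is counted from the reactant at its lowest located minimum. The calculation gives a 26.9 kcal/mol barrier in electronic energy above the reactant at its lowest located minimum at ωB97M-V/def2-TZVP//B3LYP-D3(BJ)/def2-SVP in the gas phase. The blind forecast of 23.0 kcal/mol for the barrier in electronic energy above the reactant at its lowest located minimum at ωB97M-V/def2-TZVP//B3LYP-D3(BJ)/def2-SVP in the gas phase lies 3.9 kcal/mol under the calculated value.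

The next kind of energy includes the zero-point term, and the climb comes out as a 27.4 kcal/mol barrier in electronic energy with zero-point energy above the reactant at its lowest located minimum at ωB97M-V/def2-TZVP//B3LYP-D3(BJ)/def2-SVP in the gas phase. Going from electronic energy to electronic energy with zero-point energy at B3LYP-D3(BJ)/def2-SVP in the gas phase moves the barrier, counted from the reactant at its lowest located minimum, by 0.5 kcal/mol: the two values count as about the same. Enthalpy brings a 26.1 kcal/mol barrier in enthalpy above the reactant at its lowest located minimum at ωB97M-V/def2-TZVP//B3LYP-D3(BJ)/def2-SVP in the gas phase. Going from electronic energy to enthalpy at B3LYP-D3(BJ)/def2-SVP in the gas phase moves the barrier, counted from the reactant at its lowest located minimum, by 0.8 kcal/mol: the two values count as about the same. The harmonic treatment of free energy yields a 30.1 kcal/mol barrier in free energy (harmonic, 1 atm) above the reactant at its lowest located minimum at ωB97M-V/def2-TZVP//B3LYP-D3(BJ)/def2-SVP in the gas phase. Going from electronic energy to free energy (harmonic, 1 atm) at B3LYP-D3(BJ)/def2-SVP in the gas phase raises the barrier, counted from the reactant at its lowest located minimum, by 3.2 kcal/mol.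

The treatment of low modes after Grimme places the entropy of each vibration between that of a harmonic oscillator and that of a free rotor, closer to the rotor the softer the vibration, while zero-point energy and enthalpy stay harmonic. With it the calculation arrives at a 29.2 kcal/mol barrier in free energy (low modes after Grimme, 1 atm) above the reactant at its lowest located minimum at ωB97M-V/def2-TZVP//B3LYP-D3(BJ)/def2-SVP in the gas phase. Going from electronic energy to free energy (low modes after Grimme, 1 atm) at B3LYP-D3(BJ)/def2-SVP in the gas phase raises the barrier, counted from the reactant at its lowest located minimum, by 2.3 kcal/mol. The other standard state gives a 30.1 kcal/mol barrier in free energy (harmonic, 1 M) above the reactant at its lowest located minimum at ωB97M-V/def2-TZVP//B3LYP-D3(BJ)/def2-SVP in the gas phase. Its counterpart with the softened low modes is a 29.2 kcal/mol barrier in free energy (low modes after Grimme, 1 M) above the reactant at its lowest located minimum at ωB97M-V/def2-TZVP//B3LYP-D3(BJ)/def2-SVP in the gas phase.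

The minimum at the reactant end of the path is a starting point of its own. Counting from it, the calculation has a 23.1 kcal/mol barrier in electronic energy above the minimum at the reactant end of the path at ωB97M-V/def2-TZVP//B3LYP-D3(BJ)/def2-SVP in the gas phase.

The step leads to the fused product. The calculation has a reaction energy of -41.1 kcal/mol in electronic energy between the reactant and the product, each at its lowest located minimum at ωB97M-V/def2-TZVP//B3LYP-D3(BJ)/def2-SVP in the gas phase. For the energy of the whole step, the blind forecast of -38.0 kcal/mol for the reaction energy in electronic energy between the reactant and the product, each at its lowest located minimum at ωB97M-V/def2-TZVP//B3LYP-D3(BJ)/def2-SVP in the gas phase lies 3.1 kcal/mol over the calculated value. The path itself spans a reaction energy of -44.5 kcal/mol in electronic energy between the minima at the two ends of the path at ωB97M-V/def2-TZVP//B3LYP-D3(BJ)/def2-SVP in the gas phase. Its two ends also show a reaction energy of -41.6 kcal/mol in electronic energy between the minima at the two ends of the path at B3LYP-D3(BJ)/def2-SVP in the gas phase.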